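A: Take the drawn structures: `O=C1c2c(ccnc2)[C@@](N1)(O)c1cccc(c1)OC[CH:7]=[CH2:8].c1c(ccc([C:9]#[N+:6][O-:5])c1)F>>n1cc2C(N[C@](O)(c3cc(ccc3)OC[C@@H:7]3[CH2:8][C:9](=[N:6][O:5]3)c3ccc(F)cc3)c2cc1)=O`. The left molecule, the substrate, carries an allyl ether on its benzene ring, with C7 doubly bonded to the terminal C8. The right molecule, the fluorophenyl nitrile oxide, has C9 triply bonded to N6, and N6 bonded to O5.

B: What differs in the product?

A: C8-C9 and C7-O5 are new bonds, and C8-C7 drops to a single bond. C9-N6 is drawn there as a double bond. The product holds a new five-membered ring. As drawn, the step is a cycloaddition of a nitrile oxide to a terminal alkene.

B: What would someone expect from these structures?

A: The forecaster was given the structures, the changing bonds, the method and the questions, and no number. The forecaster judged the alkene to be essentially unactivated. It reasoned that the aryloxymethyl group on C7 would be only a weak inductive withdrawer and would offer no conjugation. The forecaster expected the para-fluorophenyl group to change matters only slightly. Its inductive pull and its donation should largely offset each other. The forecaster reasoned that the hydroxyl or amide hydrogen might bind the dipole oxygen before reaction. It reasoned that this binding should be reduced at the saddle point and should raise the barrier.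

B: And the forming bonds, in that estimate?

A: The forecaster reasoned that the transition state should be early, with both forming bonds long. The forecaster expected C8-C9 to be the shorter one because the unsubstituted terminus should meet the dipole carbon. It reasoned that the substituent on C7 and late oxygen bonding would keep C7-O5 the longer one.

B: Now the calculation. What stands behind its numbers?

A: The source of the geometries and energies is a neural network potential, OrbMol v2. The potential aims to copy ωB97M-V/def2-TZVPD. Geometries and energies both include a correction from a small network trained on similar steps at the potential's target DFT level. Numbers mean gas-phase electronic energy, measured from the complex of both partners.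

B: How high is the step?

A: The calculation finds a barrier that comes to 17.6 kcal/mol. The blind forecast of 15.0 kcal/mol for the barrier was 2.6 kcal/mol too low. The barrier starts from one conformer and arrangement of the partners, and a lower one may exist.

B: And the energy of the product?

A: Here the computed figure is an energy of reaction of -46.1 kcal/mol, between the two end minima.

B: What does the saddle point look like in its bonds?

A: The charges and the Wiberg bond orders are from GFN2-xTB. The computed structure has a bond order of 0.27 for C8-C9 at the transition state and a bond order of 0.19 for C7-O5. Within the two reacting units it shows a bond order of 1.69 for C8-C7, a bond order of 2.05 for C9-N6 and a bond order of 1.39 for N6-O5.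

B: What about charge?

A: On that point, the substrate has given up electron density at the saddle point, and the fluorophenyl nitrile oxide has taken up electron density at the saddle point.

B: How long is C8-C9?

A: The computed geometries have C8-C9 measuring 1.51 Å in the path's last minimum and a C8-C9 distance of 2.14 Å in the transition state. The forecast of 2.25 Å for C8-C9 lay 0.11 Å too long.

B: And C7-O5?

A: For this bond the optimised structures show C7-O5 at 1.44 Å in the path's last minimum and a C7-O5 distance of 2.30 Å at the transition state. The guess of 2.42 Å for C7-O5 proved 0.12 Å too long.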